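Student: When these two molecules close up into a ring, how do I follow the two new bonds along the way, and how high is the climb?

Tutor: Start with what the drawings show. The one partner is `FC(F)(F)[C:1]#[N+:9][O-:3]`. Its reacting atoms are C1, N9 and O3 in a row: C1 carries the trifluoromethyl group and is drawn with a triple bond to N9, N9 bears a formal positive charge, and O3 at the end bears a formal negative charge. The other partner is `CC(C)/[CH:5]=[CH:2]/[N+](=O)[O-]`. Its double bond joins C5 and C2. C5 carries the isopropyl group, C2 carries the nitro group, and the two groups are drawn trans across the double bond.

Now look at the product, `CC(C)[C@@H:5]1[C:1](C(F)(F)F)=[N:9][O:3][C@H:2]1[N+](=O)[O-]`. It holds a ring of five atoms. Two bonds form: C1-C5 is a new bond, and O3-C2 is a new bond. The carbon with the trifluoromethyl group ends up next to the carbon with the isopropyl group, and the oxygen ends up on the carbon with the nitro group. C1-N9 drops to a double bond, and C5-C2 drops to a single bond. At the transition state the reacting atoms form a ring of five atoms.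

That leaves three questions. Where do the atoms stand at the points along the path? Do the two new bonds change together or one after the other? And how high is the barrier?

Two conventions are needed for the answers. For the energies, the level is B3LYP-D3(BJ)/def2-SVP in the gas phase and the energies are given in electronic energy, unless something else is named; a barrier is counted from the complex of the two partners. For the bonds, the bond orders are of Wiberg's kind, in the IAO basis.

Take a point near the reactant end and look at the two gaps, the carbon-carbon one and the oxygen-carbon one. In the calculation, 3% into the stretch of the path in which the bonds change, the electronic energy at B3LYP-D3(BJ)/def2-SVP in the gas phase stands at 8.2 kcal/mol above the complex of the two partners; C1-C5 is 2.48 Å long (bond order 0.07), O3-C2 is 2.68 Å long (0.04).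

Next, go to the middle of the stretch and look at the same two distances and their bond orders, and at the energy beside them. There, 51% into that stretch the energy stands at 6.1 kcal/mol; C1-C5 is 1.84 Å long (bond order 0.68), O3-C2 is 2.22 Å long (0.41).

Set the two points side by side yourself and read off what each gap has done.

How high is the top that lies on the path? The computed path has a barrier in electronic energy above the complex of the two partners at B3LYP-D3(BJ)/def2-SVP in the gas phase that comes to 13.2 kcal/mol. With the energy taken again on the same geometries, one obtains a barrier in electronic energy above the complex of the two partners at ωB97M-V/def2-TZVP//B3LYP-D3(BJ)/def2-SVP in the gas phase that comes to 15.6 kcal/mol.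

Your question on the sequence of the two new bonds remains. The calculation finds that along the path O3-C2 lags behind C1-C5.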